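Both reactions start from the same nitrone, `C/[CH:3]=[N+:4](/C)[O-:8]`, and from an imine with a methylene end, and both bring the two molecules together in a single step. The cyanomethyl member runs as `C/[CH:3]=[N+:4](/C)[O-:8].N#CC[N:6]=[CH2:7]>>C[C@@H:3]1[N:4](C)[O:8][CH2:7][N:6]1CC#N`, and the trifluoromethyl member as `C/[CH:3]=[N+:4](/C)[O-:8].FC(F)(F)[N:6]=[CH2:7]>>C[C@H:3]1[N:4](C)[O:8][CH2:7][N:6]1C(F)(F)F`. Each product is a ring of five atoms. Reading the drawings, C3 of the nitrone attaches to N6 of the imine, and O8 of the nitrone attaches to C7. So C3-N6 forms and O8-C7 forms in the same step. C3-N4 drops to a single bond, and N6-C7 drops to a single bond.

One group differs between the two reactions, and it stands on N6, an atom that gains a bond. In the cyanomethyl group, a methylene carbon lies between N6 and the cyano group. In the trifluoromethyl group, the carbon attached to N6 bears three fluorine atoms. The nitrone and the methylene end of the imine are identical in both reactions. What does this exchange on N6 do to the barrier? What happens at the new bond that reaches N6, and at the new bond that reaches C7? Where does each step end?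

Barriers are counted from the separated molecules; unless something else is named they are given in electronic energy, in the gas phase, at ωB97M-V/def2-TZVP//B3LYP-D3(BJ)/def2-SVP. The calculation finds that from the trifluoromethyl member to the cyanomethyl member the barrier in electronic energy above the separated molecules at ωB97M-V/def2-TZVP//B3LYP-D3(BJ)/def2-SVP in the gas phase goes up by 4.7 kcal/mol, from 2.7 kcal/mol to 7.4 kcal/mol.

Each transition state has the endo shape. The varied group stands on N6. The bond to ask about next is C3-N6. How long is it in each transition state? In the optimised structures, C3-N6 at the transition state of the cyanomethyl member, 1.98 Å, is shorter than that bond at the transition state of the trifluoromethyl member, 2.14 Å. The bond orders are of Wiberg's kind, in the IAO basis, at B3LYP-D3(BJ)/def2-SVP. How much of its change in bond order has this bond made? By the computed bond orders, the share of its change in bond order that C3-N6 has made at the transition state of the cyanomethyl member, 46%, is larger than that at the transition state of the trifluoromethyl member, 33%.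

The other new bond, O8-C7, joins the nitrone oxygen to the methylene end of the imine, one atom beyond N6. What do its length and bond order show? In the computed geometries, O8-C7 at the transition state of the trifluoromethyl member, 1.80 Å, is shorter than that bond at the transition state of the cyanomethyl member, 1.95 Å. For its bond order, the share of its change in bond order that O8-C7 has made at the transition state of the cyanomethyl member, 44%, is smaller than that at the transition state of the trifluoromethyl member, 53%. As for the place of the saddle point on the path, the transition state is central in both members.

Both steps end in the ring. How do the two reaction energies stand? In the calculation, the reaction energy in electronic energy between the separate, relaxed molecules of the two sides at ωB97M-V/def2-TZVP//B3LYP-D3(BJ)/def2-SVP in the gas phase for the trifluoromethyl member, -29.7 kcal/mol, is lower than that for the cyanomethyl member, -26.7 kcal/mol.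

A second pair of barriers comes from the method that supplied the geometries: the barrier in electronic energy above the separated molecules at B3LYP-D3(BJ)/def2-SVP in the gas phase for the trifluoromethyl member, -1.3 kcal/mol, is lower than that for the cyanomethyl member, 3.6 kcal/mol.

And the C3-N6 distance at the transition state: does it go along with the barrier here?

In this pair the lower barrier in electronic energy above the separated molecules at ωB97M-V/def2-TZVP//B3LYP-D3(BJ)/def2-SVP in the gas phase goes with the longer C3-N6 distance at the transition state.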